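Bonds to make in `CC(=O)[CH:1]=[N+:8]=[N-:6].CCO[C:4]#[CH:9]>>CCO[C:4]1=[CH:9][C@H:1](C(C)=O)[N:8]=[N:6]1`: C1-C9, a new bond between the diazo carbon and the hydrogen-bearing end of the alkyne, and N6-C4, a new bond between the end nitrogen of the diazo unit and the alkyne carbon that carries oxygen. C1-N8 drops to a single bond, and C9-C4 drops from a triple to a double bond.

The first molecule is a diazo ketone. Its chain of C1, N8 and N6 has the formal positive charge on N8 and the formal negative charge on N6. C1 carries one hydrogen and an acetyl group, with the carbonyl carbon bonded directly to C1. The second molecule is ethoxyacetylene, a terminal alkyne. Its C4 carries the ethoxy group through oxygen, and its C9 carries one hydrogen.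

What is new in the product is a ring of five atoms with no formal charges left on it. C1 is now a saturated ring carbon, C9 keeps its hydrogen as a ring alkene carbon, and C4 now bears N6 as well as the ethoxy oxygen.

A card (a summary in numbers, counted over reactions of one class) of this reaction's class rests on 48 reactions that we have computed ourselves; each is, as drawn, a 1,3-dipolar cycloaddition of a diazo compound to an alkyne; these reactions all pair a diazo compound with a terminal alkyne; for each the path counted is the one that bonds the substituted carbon of the alkyne to the nitrogen end of the dipole. The card's reactions differ from one another in the group on the diazo carbon and the group on the triple bond; in all else that is drawn they are alike. The setting: electronic energy, ωB97M-V/def2-TZVP//B3LYP-D3(BJ)/def2-SVP, the gas phase; a barrier is measured from the separated molecules. With 15.1 kcal/mol as their median, eight of ten of the card's barriers fall between 11.1 kcal/mol and 18.4 kcal/mol. The card checks itself: one member is left out and estimated by the median of the rest, and so each in turn; the mean miss is 2.2 kcal/mol, and for 44% of the members the estimate comes within two kcal/mol. Left out in its turn, this reaction is given 15.1 kcal/mol. Computed for this reaction itself, the barrier is 18.0 kcal/mol. Among the card's barriers this one lies inside the span that holds eight of ten. Estimate and calculation lie 2.9 kcal/mol apart, the estimate too low; on the mean the card errs by 2.2 kcal/mol, so this miss is the larger. At the saddle point, C1-C9 measures 2.15 Å to 2.25 Å in eight of ten of the card's reactions, 2.21 Å by the card's estimate and 2.27 Å in the calculation; N6-C4 measures 2.30 Å to 2.54 Å in eight of ten of the card's reactions, 2.39 Å by the card's estimate and 2.25 Å in the calculation.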